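A: How high is the barrier for the turn in this molecule?

B: Take the drawing first. `O=C1[C@@H]2CN(C(=O)[NH:2][c:5]3ccc[n:7][c:8]3-[c:9]3[c:1]([Cl:4])ccc[cH:6]3)CCN2C(=O)N1[C@H]1C[C@@H]1c1ccccc1`

Both energies and geometries were taken from OrbMol v2 (a neural network potential).

A: I see a pyridine ring and a benzene ring joined through C8-C9, and that bond is the moving part. From C5 the chain runs through N2, which holds a hydrogen, into a urea carbonyl. The urea continues into a piperazine, and the piperazine shares an edge with an imidazolidinedione. The outer nitrogen of that ring carries a cyclopropane, and the cyclopropane carries a phenyl group. All of that lies several bonds away from the axis.

B: No bond forms or breaks: this is a turn about the bond that joins two aromatic rings, by way of the flat form.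

A: Then the groups around C8-C9 come first. What sits on the ring atoms flanking it?

B: Of the four atoms beside the axis, C5 bears a nitrogen substituent, N7 is bare, C1 bears a chlorine and C6 bears a hydrogen.

A: Which atoms face each other as the rings pass?

B: In the flat form C5 lines up with C6, and N7 with C1. That is the route followed here.

The passage with C5 facing C1 was not computed.

A: How far do the rings swing along that route?

B: The angle between the two ring planes goes from about 65° in the starting form to 7° at the top of the barrier and to about 60° in the final form. The dihedral angle C5-C8-C9-C1 measures -172° at the top of the barrier.

A: What happens at the two meeting places?

B: At the top of the barrier, where C5 meets C6, N2···H6 is down to 2.15 Å. Where N7 passes C1, N7···Cl4 closes to 2.81 Å at the top of the barrier.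

A: Does the bond itself stretch, and does the ring frame bend?

B: C8-C9 moves from 1.49 Å through 1.50 Å at the top of the barrier to 1.49 Å. The angle C8-C9-C6 reads 121° at the top of the barrier, against 119° in the starting form and 119° in the final form.

A: Now the energies. What is the reference, and what is the answer to my first question?

B: Barriers count from the first minimum, in gas-phase electronic energy.

The turn takes a climb of 14.7 kcal/mol to the saddle point.

One starting conformer lies behind the barrier.

A: Where does the molecule finish, and what does the return cost?

B: The end lies 1.9 kcal/mol above the start, and the ledger closes with 12.8 kcal/mol for the reverse step.

A: What reference stands behind those energies?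

B: The potential was fitted to ωB97M-V with def2-TZVPD.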